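The forecaster thought of the bridge the moment it saw this step: `c1ccc([C:10]2=[CH:1][C@H:9]3[CH:11]=[CH:7][C@@H:3]2[CH2:4][CH2:8]3)nc1>>c1ccc(-[c:10]2[cH:3][cH:7][cH:11][cH:9][cH:1]2)nc1.[CH2:4]=[CH2:8]`. I read the drawing for myself and commit to it. A six-membered ring runs through C10, C1, C9, C11, C7 and C3. C1-C10 and C7-C11 are drawn double. C4 and C8 form a saturated bridge between C3 and C9. The pyridyl ring is attached to C10, and C10 is bonded to C3. On the right, the six-membered ring is an arene ring carrying the pyridyl group, and C4 and C8 leave as the alkene. C3-C4 and C9-C8 break.

As drawn, from left to right, this step is a retro-Diels-Alder loss of an alkene from a bicyclooctadiene to an arene.

Now the reasoning made from the structures alone. The forecaster reasoned that the pyridyl ring would take up the diene character growing in the six-membered ring. It expected the breaking bond nearer that group to stretch further. That bond would be C3-C4. The forecaster expected C9-C8 to stay a little shorter. It expected both lengths to lie in the pericyclic range. The forecaster judged the aryl effect mild because it saw conjugation through C10 alone.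

The barrier would come from a balance. The forecaster reasoned that the bonds would have to stretch a long way before the new arene ring paid anything back. It expected arene formation to lower the barrier against a plain cyclohexene loss. It expected the aryl conjugation to trim the barrier further.

The look of the transition state would come from the energy of the products. The forecaster expected an early transition state because it judged the products to lie far downhill. It pictured the breaking bonds stretched but short of full separation.

Now I turn to the calculation. I begin with the motion itself. The optimised structure has a single imaginary frequency of 559i cm-1. C3-C4 makes up 55% of the stretching of the two breaking bonds in the imaginary mode, and C9-C8 makes up 45% of the stretching of the two breaking bonds in the imaginary mode.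

I take the breaking bonds one at a time. I start with C3-C4. The computed path has C3-C4 at 1.57 Å at the reactant end of the path and C3-C4 at 2.06 Å at the transition state. The forecast of 2.30 Å for C3-C4 proved 0.24 Å too long.

I move to the other bond. The same path has C9-C8 at 1.58 Å at the reactant end of the path and C9-C8 at 2.14 Å at the transition state. The forecast of 2.20 Å for C9-C8 proved 0.06 Å too long, which counts as a hit. C3-C4 at the transition state, 2.06 Å, is shorter than C9-C8, 2.14 Å. The forecast that C3-C4 would stretch further than C9-C8 does not hold.

Lengths are settled, so I turn to bond orders. Charges are IAO charges and bond orders are Wiberg bond orders in the IAO basis, at B3LYP-D3(BJ)/def2-SVP. The two breaking bonds show a C3-C4 bond order of 0.49 at the transition state and a C9-C8 bond order of 0.45.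

Then I walk around the ring. C3-C7, C3-C10, C11-C9 and C9-C1 are drawn single in the reactant. I read a C3-C7 bond order of 1.21 at the transition state and a C3-C10 bond order of 1.16. Beside them stand a C11-C9 bond order of 1.21 and a C9-C1 bond order of 1.22. The two ring bonds drawn double in the reactant come next. They show a C7-C11 bond order of 1.67 at the transition state and a C1-C10 bond order of 1.58. The bridge bond is drawn single in the reactant and double in the alkene. Its value is a C8-C4 bond order of 1.43 at the transition state.

I check the charges on the bridge carbons. The calculation has a charge of -0.23 e on C8 at the reactant end of the path and a charge of -0.27 e on C8 at the transition state. The other bridge carbon shows a charge of -0.23 e on C4 at the reactant end of the path and a charge of -0.27 e on C4 at the transition state.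

How far have the breaking bonds come? C3-C4 has covered 49% of the way to its product bond order, and C9-C8 has covered 52% of the way to its product bond order. The two breaking bonds have made 50% of their change in bond order on average, with a synchronicity of 0.96 at the transition state. Along the path the bonds change in one stage. On the position of the saddle point, the blind forecast that the transition state would be early does not hold: the transition state is central.

Energies come last. Unless something else is named, barriers are counted from the minimum at the reactant end of the path and given in electronic energy, in the gas phase, at ωB97M-V/def2-TZVP//B3LYP-D3(BJ)/def2-SVP. For the whole step the calculation gives a reaction energy of -1.4 kcal/mol in electronic energy between the minima at the two ends of the path at ωB97M-V/def2-TZVP//B3LYP-D3(BJ)/def2-SVP in the gas phase. At this level, and between these minima, the products lie higher in energy than the forecaster expected. For the climb it has a barrier that comes to 35.1 kcal/mol in electronic energy above the minimum at the reactant end of the path at ωB97M-V/def2-TZVP//B3LYP-D3(BJ)/def2-SVP in the gas phase. The blind forecast of 37.0 kcal/mol for the barrier in electronic energy above the minimum at the reactant end of the path at ωB97M-V/def2-TZVP//B3LYP-D3(BJ)/def2-SVP in the gas phase proved 1.9 kcal/mol too high, which counts as a hit.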